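Note to self, structures before anything else: `C[c:7]1[n:8][n:1][n:2](-c2cccc(-c3ccccc3Cl)c2)[n:9]1>>C[C:7]#[N+:9][N-:2]c1cccc(-c2ccccc2Cl)c1.[N:8]#[N:1]`. On the left, C7 carries a methyl group and N2 carries an aryl group, while N1, N8 and N9 carry no substituent. As drawn, from left to right, this step is a loss of dinitrogen from a 2-substituted tetrazole to a nitrile imine.

The reactant is a five-membered ring of four nitrogens and one carbon. Its atoms run in the order C7, N8, N1, N2, N9. The aryl group is a phenyl ring bonded to N2 through a ring carbon, with a second, chlorine-bearing phenyl ring at the meta position; the chlorine stands ortho to the carbon that links the two rings. The tetrazole has no formal charges.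

The right side has two separate molecules. One is dinitrogen, `[N:8]#[N:1]`, made of N1 and N8. The other is the open-chain nitrile imine `C[C:7]#[N+:9][N-:2]c1cccc(-c2ccccc2Cl)c1`, where the atoms run C7, N9, N2 along the chain. N9 has a formal plus charge and N2 a formal minus charge, and the molecule is neutral overall.

Two bonds break: C7-N8 and N2-N1. Those two cuts open the ring and free the pair N1 and N8. No pair of atoms that is apart on the left is joined on the right. C7-N9 is drawn as a triple bond on the right, and N1-N8 is the triple bond of dinitrogen; on the left each is a ring bond. C7 has two neighbours on the right, the methyl carbon and N9, and N2 has two as well, N9 and the aryl carbon; each has three on the left.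

The comparison is of electronic energies in the gas phase; both levels are run on one set of geometries, from B3LYP-D3(BJ)/def2-SVP; by reaction energy is meant the difference between the separate, relaxed molecules of the two sides. At B3LYP/def2-SVP this step's reaction energy is 17.8 kcal/mol; at B3LYP-D3(BJ)/def2-SVP it is 21.4 kcal/mol, a shift of +3.6 kcal/mol. Within the class, over 274 counted steps, shifts run from +2.9 kcal/mol to +4.3 kcal/mol in eight cases of ten, with a median of +3.6 kcal/mol; this step, one of those counted, lies inside that span. Given a further step of the class, its reaction energy at B3LYP/def2-SVP plus 3.6 kcal/mol stands for the one at B3LYP-D3(BJ)/def2-SVP; the margin is 0.7 kcal/mol, as far as that span reaches from the median; such a margin covers the move from one level to the other and says nothing of the error left at the second. Worked on this step, 17.8 kcal/mol plus 3.6 kcal/mol makes 21.4 kcal/mol: the value at B3LYP-D3(BJ)/def2-SVP, to the tenth.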